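In `C[Se:8]c1ccc(C(F)(F)F)cc1.C[C:5](=[O:6])[O:9][OH:1]>>C[Se@:8](c1ccc(C(F)(F)F)cc1)=[O:1].C[C:5]([OH:6])=[O:9]`, two bonds have to be made, Se8-O1 and H1-O6, and two broken, O1-H1 and O1-O9. The step drawn here, read from left to right, is an oxidation of a selenide to the selenoxide by a peracid. The left side holds `C[Se:8]c1ccc(C(F)(F)F)cc1`, a methyl aryl selenide whose benzene ring bears a trifluoromethyl group para to selenium, and `C[C:5](=[O:6])[O:9][OH:1]`, peracetic acid. In the peracid, O1 is the terminal oxygen of the peroxide unit: it carries H1 and is joined to O9, and O9 is joined to the carbonyl carbon C5, whose double bond runs to O6. The right side holds `C[Se@@:8](=[O:1])c1ccc(C(F)(F)F)cc1`, the selenoxide, and `C[C:5](=[O:9])[OH:6]`, acetic acid. O1 has lost both of its bonds and is bonded to Se8 alone, by a link drawn as double. The drawing of the selenoxide specifies one configuration at Se8, a stereocentre absent from the selenide. O6, the carbonyl oxygen of the peracid, bears H1 as the hydroxyl oxygen of the acid. The oxygen that holds H1 on the left, O1, and the oxygen that holds it on the right, O6, are the two ends of the chain O1-O9-C5-O6. O9, a peroxide oxygen on the left, is the carbonyl oxygen on the right: O9-C5 rises to a double bond and C5-O6 drops to a single bond. The class is one in which two molecules become two others; the level is B3LYP-D3(BJ)/def2-SVP in the gas phase, for geometries and harmonic frequencies too; both reaction energies are differences between the separate, relaxed molecules of the two sides, product side less reactant side. This step has an electronic reaction energy of -23.3 kcal/mol; with zero-point energy it stands at -23.8 kcal/mol: a correction of -0.5 kcal/mol. The correction is a change in zero-point energy, the energy that every vibration keeps even at absolute zero: the product side's less the reactant side's. Over all 2,071 computed steps in which two molecules become two others, whatever their class, none larger than 23 non-hydrogen atoms, the corrections centre on a median of +1.2 kcal/mol, with four in five between -0.2 kcal/mol and +1.8 kcal/mol; without a class to go by, the estimate is the electronic reaction energy plus 1.2 kcal/mol, give or take 1.4 kcal/mol. A step run backwards has the opposite correction, though, so that estimate holds only for steps like those counted. Set apart as this class, 36 counted steps show a median correction of -0.3 kcal/mol, with -0.5 kcal/mol to -0.1 kcal/mol for four in five; this step's own correction lies at the lower end of that range. For a further step of the class: take 0.3 kcal/mol off its electronic reaction energy to obtain the one with zero-point energy; margin 0.2 kcal/mol (how far that range reaches from its median); the margins told here describe the correction's spread, not the reaction energy's accuracy. Worked on this step, the rule by the count of molecules gives -22.1 kcal/mol; computed: -23.8 kcal/mol; 1.7 kcal/mol apart, outside the count's margin of 1.4 kcal/mol. With the class's median instead, -23.3 kcal/mol less 0.3 kcal/mol makes -23.6 kcal/mol, 0.2 kcal/mol away from the computed -23.8 kcal/mol, inside the class's margin of 0.2 kcal/mol; on this step the class's rule is the closer of the two.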